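Bonds to account for in `CC(C)(C)O[C:1]1=[CH:5][O:8][C:7]1(C)C>>CC(C)(C)O[C:1]([CH:5]=[O:8])=[C:7](C)C`: O8-C7 breaks, and that is the one bond lost outright; no new pair of atoms gets joined. In the same step O8-C5 rises to a double bond, C1-C7 rises to a double bond, and C5-C1 drops to a single bond. One molecule goes in and one isomer comes out, with no partner anywhere in the drawing. The reactant is a neutral four-membered ring holding one oxygen and one carbon-carbon double bond. Going round it: C1 is double-bonded to C5, C5 is joined to O8, O8 to C7, and C7 is joined back to C1. C1 bears the tert-butoxy group, attached through an ether oxygen, and has no hydrogen. C5 bears the one ring hydrogen. C7 is the saturated ring carbon and bears two methyl groups. The product has no ring: it is an open-chain aldehyde in which C5 now bears O8 as its carbonyl oxygen, and C1 and C7 are the two ends of the new alkene.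

This reaction's class has a card (a summary in numbers, counted over reactions of one class), which rests on 58 reactions of our own computing; each is, as drawn, a four-electron ring opening of a 2H-oxete; these reactions all start from 2H-oxete, 3-methyl-2H-oxete, or a 2,2-dimethyl-2H-oxete with a group at position 3. At ωB97M-V/def2-TZVP//B3LYP-D3(BJ)/def2-SVP in the gas phase, all energies are electronic; a barrier counts from the minimum at the reactant end of the path. The card's median barrier is 27.9 kcal/mol, and eight of ten of its barriers lie between 25.6 kcal/mol and 30.1 kcal/mol. As an estimate for a member left out, the median of the others has a mean absolute error of 1.4 kcal/mol; for 76% of the members it lies within two kcal/mol. Estimated from the other members alone, this reaction's barrier is 27.9 kcal/mol. This reaction's calculated barrier is 30.4 kcal/mol. Against the card's middle eight tenths this barrier lies over the span's upper end. Estimate and calculation lie 2.5 kcal/mol apart, the estimate too low; on the mean the card errs by 1.4 kcal/mol, so this miss is the larger. At the saddle point, for O8-C7 the card's middle eight tenths run from 2.06 Å to 2.12 Å, the card's estimate is 2.09 Å, the calculated length 2.06 Å.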